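`c1ccc(O[C:4](=[CH2:3])[CH2:7][S:2][C:6]#[N:5])cc1>>c1ccc(O[C:4]([CH2:3][N:5]=[C:6]=[S:2])=[CH2:7])cc1`

`O=C[C:4](=[CH2:3])[CH2:7][S:2][C:6]#[N:5]>>O=C[C:4]([CH2:3][N:5]=[C:6]=[S:2])=[CH2:7]`

As drawn, from left to right, either reaction is a [3,3]-sigmatropic rearrangement of an allylic cyanate or thiocyanate to an isocyanate or isothiocyanate.

What stays the same in both reactions is the reacting framework. Each starting molecule is a substituted allyl thiocyanate: the methylene carbon C3 is joined by a double bond to C4, C4 is joined by a single bond to the methylene carbon C7, C7 carries the sulfur S2, and S2 is bonded to the cyano group, whose carbon C6 is triple-bonded to the nitrogen N5. The reacting atoms thus run in a chain of six from C3 to N5. In both reactions the new bond N5-C3 forms and S2-C7 breaks. Within the chain, C4-C3 drops to a single bond, C7-C4 rises to a double bond, C6-S2 rises to a double bond, and N5-C6 goes from a triple to a double bond. The one group that is changed sits on C4: the phenoxy member carries a phenoxy group there, bonded through its oxygen, and the formyl member carries a formyl group, bonded through its carbon. C4 stands next to both C3 and C7, the atoms at the bond that forms and the bond that breaks. Each product is an isothiocyanate: C3 carries the unit of N5, C6 and S2, and the group on C4 now stands on a double bond to the methylene end C7.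

All barriers here are electronic energies from one level, B3LYP-D3(BJ)/def2-SVP; which barrier is the lower is said only for gaps over 1.0 kcal/mol; the energies in both media rest on the geometries optimised in the gas phase; the two barriers have the same kind of zero: the reactant at its lowest located minimum. The phenoxy member's barrier stands at 21.4 kcal/mol and the formyl member's at 20.1 kcal/mol in the gas phase: the formyl member has the lower barrier, by 1.3 kcal/mol. In a conductor-like polarizable continuum model of toluene the calculation gives 21.7 kcal/mol for the phenoxy member and 20.5 kcal/mol for the formyl member; the formyl member's is the lower by 1.2 kcal/mol. The barriers move by +0.3 kcal/mol for the phenoxy member and by +0.4 kcal/mol for the formyl member between the gas phase and the conductor-like model of toluene; the gap between the two, counted as the formyl member's barrier less the phenoxy member's, changes from -1.3 kcal/mol to -1.2 kcal/mol, by 0.1 kcal/mol. Across 212 counted pairs of 155 reactions in this class, a single barrier moves by a median of 0.6 kcal/mol, the gap of a pair by a median of 0.4 kcal/mol, signs left aside; eight of ten gaps stay within 1.0 kcal/mol; where the gap is called in the gas phase, in 144 pairs, the order holds in the conductor-like model of toluene in 140, turns in none and is too close to call in 4; this pair is one of those counted. When a further pair of the class is taken up, take the gap in the gas phase as the estimate of the gap in the conductor-like model of toluene, usually to within 1.0 kcal/mol; the barriers themselves move somewhat further: 0.6 kcal/mol in the median against 0.4 kcal/mol, less than twice as far; the 1.0 kcal/mol comes from the spread of the gaps' moves and says nothing of the error of the continuum model. Here the gap moves by 0.1 kcal/mol, which is within the allowance of 1.0 kcal/mol; and the order stands: the lower barrier is the formyl member's in the gas phase and in the conductor-like model of toluene.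

How often such an estimate holds was counted on some computed cases of the class; for further cases it may hold less often.

B3LYP-D3(BJ)/def2-SVP puts the gas-phase barriers too low: on the same geometries ωB97M-V/def2-TZVP gives 30.4 kcal/mol for the phenoxy member and 27.9 kcal/mol for the formyl member.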